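`C[C:2]1=[CH:4][CH2:8][S:9](=O)(=O)[CH2:1][CH:5]=[C:6]1Br>>C/[C:2]([CH:4]=[CH2:8])=[C:6](\Br)[CH:5]=[CH2:1].O=[S:9]=O`

`C[C:2]1=[CH:4][CH2:8][S:9](=O)(=O)[CH2:1][CH:5]=[C:6]1C(F)F>>C/[C:2]([CH:4]=[CH2:8])=[C:6](\C(F)F)[CH:5]=[CH2:1].O=[S:9]=O`

As drawn, from left to right, either reaction is a cheletropic loss of sulfur dioxide from a 2,7-dihydrothiepine 1,1-dioxide to a hexa-1,3,5-triene whose middle double bond is cis along the chain.

One change separates the two structures: C6 carries a bromine atom in the bromo member and a difluoromethyl group in the difluoromethyl member. Everything else in the drawing is shared. Each reactant is a seven-membered ring of six carbons and one sulfur, and the sulfur carries two doubly bonded oxygens. Going round with the labels: S9 is bonded to the methylene carbons C8 and C1, C8 is bonded to C4, C4 is double-bonded to C2, which holds a methyl group, C2 is singly bonded to C6, C6 is double-bonded to C5, and C5 is bonded to C1. In both members C8-S9 and C1-S9 break, and no bond forms between atoms that were unbonded. C8-C4, C5-C1 and C2-C6 each rise to a double bond; C4-C2 and C6-C5 each drop to a single bond. The changed group's atom C6 has no bond to sulfur and sits in that run of shifting double bonds, with C5 between it and C1. Products: sulfur dioxide, holding S9 and its two oxygens, and an open triene chain running C1, C5, C6, C2, C4, C8, with the methyl group on C2 and the changed group on C6.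

At 1.0 kcal/mol or less a gap counts as too close to call; both kinds of energy are computed on one set of geometries, optimised at B3LYP-D3(BJ)/def2-SVP, with the harmonic frequencies from there; all barriers here come from one level, B3LYP-D3(BJ)/def2-SVP, in the gas phase; a barrier means, for both members, the height above the reactant at its lowest located minimum; for the free energies every molecule counts as an ideal gas at 1 atm and 298.15 K.

In electronic energy, the bromo member has a barrier of 21.8 kcal/mol and the difluoromethyl member one of 23.5 kcal/mol; the bromo member's is the lower by 1.7 kcal/mol.

In free energy one finds a barrier of 16.8 kcal/mol for the bromo member and of 18.8 kcal/mol for the difluoromethyl member; the gap is 2.0 kcal/mol, and the lower barrier is the bromo member's.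

With the change of the kind of energy the bromo member's barrier moves by -5.0 kcal/mol and the difluoromethyl member's by -4.7 kcal/mol; with its sign, as the difluoromethyl member's barrier less the bromo member's, the gap reads +1.7 kcal/mol and then +2.0 kcal/mol: a move of 0.3 kcal/mol.

With 128 pairs of 92 reactions of this class counted, a single barrier moves by a median of 4.3 kcal/mol, the gap of a pair by a median of 0.4 kcal/mol, signs left aside; eight of ten gaps stay within 0.8 kcal/mol; among the 67 pairs with a called gap in electronic energy the order is the same in free energy for 53, the other way round for none and too close to call for 14; this pair is one of those counted.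

With a further pair of the class in view, the gap in free energy is usually found within 0.8 kcal/mol of the gap in electronic energy; a barrier by itself moves by 4.3 kcal/mol in the median, at least twice as far as a gap (0.4 kcal/mol); the 0.8 kcal/mol comes from the spread of the gaps' moves and says nothing of the error of the harmonic treatment.

With 0.3 kcal/mol, the move of this pair's gap lies within the allowance of 0.8 kcal/mol; the bromo member has the lower barrier in electronic energy and in free energy alike: the order holds.

How often such an estimate holds was counted on some computed cases of the class; for further cases it may hold less often.

Outside that comparison, on the same geometries, the more reliable ωB97M-V/def2-TZVP gives electronic barriers of 38.7 kcal/mol for the bromo member and 40.3 kcal/mol for the difluoromethyl member.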